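Notes to self: start with the groups at the reacting atoms, read off `C[S@:6](=[O:2])[C:5](C)(C)[CH2:7]Cc1ccco1>>C[S:6][OH:2].C[C:5](C)=[CH:7]Cc1ccco1`. On the left, S6 carries a methyl group, O2 and C5, and its configuration is drawn as defined. C5 carries two methyl groups beside S6 and C7. C7 is a methylene carbon holding H7 and bonded to a second methylene carbon, which is attached to a furan ring at the carbon next to the ring oxygen. As drawn, from left to right, this step is a sulfoxide syn elimination.

The right side has two molecules. One is small: S6 bears a methyl group and O2, and O2 bears the former H7. The other is an alkene: C5 bears two methyl groups, and C7 bears one hydrogen and the methylene link to the furan ring. Now the bond changes. H7 passes from C7 to O2, giving the new H7-O2 bond, and the H7-C7 bond is gone. C5-S6 breaks, which separates the two product molecules. C5-C7 rises to a double bond. O2, drawn with a double bond to S6 on the left, has a single bond to S6 on the right. S6 is drawn with no defined configuration on the right.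

Both levels are run on one set of geometries, from B3LYP-D3(BJ)/def2-SVP; all energies are electronic energies in the gas phase; reaction energies are differences between the separate, relaxed molecules of the two sides. At B3LYP/def2-SVP this step's reaction energy is 0.5 kcal/mol; at B3LYP-D3(BJ)/def2-SVP it is 12.9 kcal/mol; the shift is +12.4 kcal/mol. For this class (121 counted steps), the shift has its median at +8.4 kcal/mol; +6.2 kcal/mol to +11.4 kcal/mol holds eight of ten; this step is among those counted and lies over that span. For a further step of this class, the reaction energy at B3LYP-D3(BJ)/def2-SVP is estimated as the one at B3LYP/def2-SVP plus 8.4 kcal/mol, allowing 3.0 kcal/mol, as far as that span reaches from the median; that margin is on the change of level alone. Worked on this step, 0.5 kcal/mol plus 8.4 kcal/mol makes 8.9 kcal/mol, where B3LYP-D3(BJ)/def2-SVP gives 12.9 kcal/mol; the two values lie 4.0 kcal/mol apart, outside the margin; taken over unchanged, the value at B3LYP/def2-SVP would lie 12.4 kcal/mol from the one at B3LYP-D3(BJ)/def2-SVP.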